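Start from the groups on the reacting atoms, as drawn: `C/[N:2]=[C:9](\c1ccc(C(F)(F)F)cc1)[O:7][C:8](C)=O>>C[N:2]([C:9](c1ccc(C(F)(F)F)cc1)=[O:7])[C:8](C)=O`. The step drawn here, read from left to right, is a Mumm rearrangement.

The reactant is an open-chain isoimide built around C9. C9 carries an aryl ring, a benzene ring with a trifluoromethyl group para to C9, and it is double-bonded to N2 and single-bonded to O7. N2 carries one methyl group and has no other substituent besides C9. O7 links C9 to C8, and C8 is the carbonyl carbon of an acetyl group, with its own oxygen and a methyl group. As drawn, the methyl group on N2 stands on the same side of the C9-N2 double bond as the aryl ring, across from O7. Read along the backbone, the atoms run N2, C9, O7, C8, a chain of four with N2 and C8 at its ends.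

Four bonds are in play. N2-C8 forms, a new bond between the two ends of that chain. O7-C8 breaks, and the acetyl group is lost from O7. C9-O7 rises to a double bond. C9-N2 drops to a single bond. The aryl ring stays on C9, the methyl group stays on N2, and C8 keeps its oxygen and its methyl group.

The product is an imide: N2 now bears three carbons, those of the methyl group, C8 and C9, and O7 is the carbonyl oxygen on C9. Both molecules are neutral, with the same atoms on each side.

Counted from the reactant at its lowest located minimum: electronic energies, gas phase, geometries from B3LYP-D3(BJ)/def2-SVP throughout. At B3LYP-D3(BJ)/def2-SVP this step's barrier is 17.6 kcal/mol, at ωB97M-V/def2-TZVP 20.3 kcal/mol: a move by +2.7 kcal/mol. Its class, 39 steps computed alike, has a median of +1.9 kcal/mol for that change, with eight of ten from +0.8 kcal/mol to +2.7 kcal/mol: this step lies at the upper edge of that span. What to allow for on a next step of this class computed alike: 1.1 kcal/mol around the barrier at B3LYP-D3(BJ)/def2-SVP with the class's median added, as in eight of ten or more of these steps. For this step the sum is 19.5 kcal/mol and the barrier at ωB97M-V/def2-TZVP 20.3 kcal/mol: 0.8 kcal/mol apart, within the allowance.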